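Student: How well can the barrier and the saddle-point geometry of this aziridine fragmentation be judged from the drawing alone?

Take stock of what the forecaster had in hand. It saw the drawn structures, the list of bonds that change, and the kind of calculation to be matched; it saw no number. The reaction is `C[C@:4]1([CH:6]=O)[NH:5][CH2:1]1>>C[CH:4]=[C:6]=O.[NH:5]=[CH2:1]`. The reactant `C[C@@:4]1([CH:6]=O)[CH2:1][NH:5]1` is a three-membered ring of C4, N5 and C1, and C4 carries a methyl group and the formyl group built on C6. Between reactant and products, C4-C1 breaks and C4-N5 breaks, C6-H6 breaks, and C4-H6 forms. What remains of the ring is `C=N`, and the other product is `CC=C=O`.

Now its reasoning. The forecaster reasoned that losing two bonds at one carbon, with a hydrogen shift from the neighbouring carbon, should be demanding. It thought that opening the small ring would help, and that the methyl and formyl groups would steady the carbene-like character growing at C4. It expected the hydrogen to be held in a tight three-centre arrangement while C4 was still partly bound. The forecaster concluded that the barrier should be high. The forecaster also argued that the ring bonds should be largely gone before the hydrogen could shift efficiently, so the transition state should look like the products. It therefore expected H6 to sit beyond the middle between its two carbons, with the new bond to C4 somewhat the tighter of the two.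

Next, the geometry from the calculation. The ring begins with a C4-C1 distance of 1.51 Å in the reactant as the data set optimised it and a C4-N5 distance of 1.48 Å, and the formyl group shows a C6-H6 distance of 1.12 Å. The saddle point has C4-H6 at 1.68 Å and C6-H6 at 1.20 Å and C4-C1 at 2.35 Å and C4-N5 at 2.59 Å at the transition state, and the structure shows a single imaginary frequency of 534i cm-1. For reference, the finished bond shows a C4-H6 distance of 1.09 Å in the products as the data set optimised them together.

To put a share on each bond a convention is needed: the charges are IAO charges and the bond orders are of Wiberg's kind, in the IAO basis, at B3LYP-D3(BJ)/def2-SVP on the data set's geometries. For the two ring bonds, C4-C1 stands at 84% of its change in bond order at the transition state, and C4-N5 stands at 89% of its change in bond order. For the two bonds to hydrogen, C4-H6 stands at 25% of its change in bond order, and C6-H6 stands at 31% of its change in bond order. Setting a ring bond beside the hydrogen shift: at the transition state, C4-C1 is further along than C4-H6, and at the transition state, C4-N5 is further along than C6-H6. Over the whole set, on average the four forming and breaking bonds stand at 57% of their change in bond order at the transition state. The calculation also gives a C4-C6 bond order of 1.55 and a C1-N5 bond order of 1.86.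

Now the energies, and a word on how they are counted: energies are given in electronic energy with zero-point energy at B97-D3/def2-mSVP in the gas phase, unless something else is named, and a barrier is counted from the reactant as the data set optimised it. The energies at B97-D3/def2-mSVP are those of the data set of Grambow, Pattanaik and Green; the set checked that the motion of the imaginary mode fits the bonds that change and reports no path followed down from the saddle point; bond orders, charges and any energy named at B3LYP-D3(BJ)/def2-SVP are ours, on the data set's geometries. The calculation gives a 60.8 kcal/mol barrier in electronic energy with zero-point energy at B97-D3/def2-mSVP in the gas phase (above the reactant as the data set optimised it). For the balance between the two sides it gives a reaction energy of 6.4 kcal/mol in electronic energy with zero-point energy at B97-D3/def2-mSVP in the gas phase (between the two sides as the data set optimised them). For the way back it gives a 54.4 kcal/mol reverse barrier in electronic energy with zero-point energy at B97-D3/def2-mSVP in the gas phase (above the products as the data set optimised them together, as one complex).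

That leaves the verdicts, item by item. On the height of the barrier: the blind forecast of 65.0 kcal/mol for the barrier in electronic energy with zero-point energy at B97-D3/def2-mSVP in the gas phase (above the reactant as the data set optimised it) came out 4.2 kcal/mol too high. On the forming bond to hydrogen: the blind forecast of 1.35 Å for C4-H6 at the transition state came out 0.33 Å too short. On the breaking bond to hydrogen: the forecast of 1.40 Å for C6-H6 came out 0.20 Å too long. On the look of the saddle point: the blind forecast that the transition state would be late does not hold: the saddle point is central.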